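Which bonds have to be made and broken in `C/[N+:4]([CH2-:5])=[CH:7]/C#N.C[C:9]#[C:3]C#N>>C[N:4]1[CH2:5][C:3](C#N)=[C:9](C)[C@H:7]1C#N`, and what barrier does the calculation give for it?

Two new bonds have to be made, C7-C9 and C5-C3, and no bond is broken outright. As drawn, from left to right, this step is a 1,3-dipolar cycloaddition of an azomethine ylide to an alkyne.

Take the ylide `C/[N+:4]([CH2-:5])=[CH:7]/C#N`. Its reacting atoms lie in a row: C5, N4, C7. C5 is a methylene end that carries the formal negative charge. N4 carries the formal positive charge, bears a methyl group and is drawn with a double bond to C7. C7 bears one hydrogen and a cyano group, and it is the other reacting end of the ylide.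

The alkyne `C[C:9]#[C:3]C#N` has its triple bond between C9 and C3. C9 bears a methyl group, C3 bears a cyano group, and neither of these carbons has a hydrogen.

The drawn pairing joins the ends of the two molecules in one particular way: the methylene end C5 bonds to C3, the carbon with the cyano group, and C7, which has its own cyano group, bonds to C9, the carbon with the methyl group.

The product `C[C:9]1=[C:3](C#N)[CH2:5][N:4](C)[C@@H:7]1C#N` has a new ring of five atoms, made up of N4, C5, C3, C9 and C7. C9-C3, triple as drawn in the alkyne, is the one double bond of this ring. N4 is neutral, with three single bonds, and the formal charges are gone. C7 is a stereocentre, and the two cyano groups stand on C3 and C7, with C9 between them.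

Barriers from the complex of the two partners, in electronic energy, in the gas phase, on geometries optimised at B3LYP-D3(BJ)/def2-SVP. A complex of the two molecules lies 11.5 kcal/mol below them at B3LYP-D3(BJ)/def2-SVP, and the saddle point 1.0 kcal/mol below them: counted from the separated molecules the barrier would be negative, so the barriers here count from the complex. The depth of the complex is no sharp number here: in a double-zeta basis close partners borrow each other's basis functions, and that lowers both the complex and the transition state by a few kcal/mol against the separated molecules. +0.3 kcal/mol: by so much this step's barrier moves from B3LYP-D3(BJ)/def2-SVP, 10.5 kcal/mol, to B3LYP-D3(BJ)/def2-TZVP, 10.8 kcal/mol. Among the 137 steps of its class computed alike the median move is +0.9 kcal/mol; between +0.2 kcal/mol and +1.4 kcal/mol lie eight of ten: this step lies inside that span. What to allow for on a next step of this class computed alike: 0.7 kcal/mol around the barrier at B3LYP-D3(BJ)/def2-SVP with the class's median added, as in eight of ten or more of these steps. This step's own sum, 11.4 kcal/mol, misses its barrier at B3LYP-D3(BJ)/def2-TZVP by 0.6 kcal/mol: within the allowance; with nothing added the two barriers lie 0.3 kcal/mol apart; this step is one of the 137 steps counted.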